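The forecaster thought at once of a ring opening, since it saw a closed five-membered ring on one side and an open chain on the other. The ring is `Cc1cnn[nH]1`, drawn with labels as `C[c:1]1[cH:7][n:4][n:6][nH:8]1`. C1 carries the methyl group and is joined to C7 and to N8, which bears the hydrogen. C7 is joined to N4, N4 to N6, and N6 closes the ring back to N8. The open chain is `[H]/[N:8]=[C:1](\C)[CH-:7][N+:4]#[N:6]`. In it N8 is an imine nitrogen on C1, C7 carries a formal negative charge, and N4 carries a formal positive charge with a triple bond drawn to N6. Only one bond has to go: N6-N8 breaks. All five ring atoms take part in the reshuffle.

The forecaster reasoned that the opening would have to pay twice. It expected a price for giving up the delocalized electrons of the closed ring, and it expected a further price for cutting a nitrogen-nitrogen bond. The forecaster judged that the charge-separated open chain should lie above the ring in energy. The methyl group on C1 was expected to help the growing imine carbon only slightly, and the forecaster thought it would do nothing much for the cleavage itself. The hydrogen on N8 was expected to keep the open form within reach, because the forecaster pictured the departing nitrogen as a neutral imine. The forecaster assumed that the reverse closure would cost almost nothing. From that it inferred that the forward saddle point should look like the open chain, with the ring already opened and the diazo end close to linear. The N6-N8 gap at that point was expected to be stretched well past its ring value.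

Now to what the calculation gives, starting with geometry. In the ring it finds an N6-N8 distance of 1.35 Å at the reactant end of the path. At the saddle point it finds an N6-N8 distance of 2.22 Å at the transition state. For the electron count a convention is needed: bond orders are Wiberg bond orders in the IAO basis and charges are IAO charges, at B3LYP-D3(BJ)/def2-SVP. The calculation leaves a bond order of 0.34 for N6-N8 at the transition state, and N6-N8 has made 77% of its change in bond order. The neighbours in the ring have responded, with a bond order of 1.72 for C1-N8 and a bond order of 2.21 for N4-N6. The carbon-carbon link shows a bond order of 1.18 for C1-C7. The charges tell where the electrons of the parting bond sit. The calculation gives a charge of -0.12 e on N8 at the reactant end of the path and a charge of -0.11 e on N6. At the saddle point it gives a charge of -0.44 e on N8 at the transition state and a charge of -0.04 e on N6. As for the course of the opening, the path has a single stage.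

The energies come next, and they need their convention too: unless something else is named, an energy here is an electronic energy at ωB97M-V/def2-TZVP on geometries from B3LYP-D3(BJ)/def2-SVP in the gas phase, and a barrier is counted from the minimum at the reactant end of the path. For the height of the climb, the same saddle point gives a barrier in electronic energy above the minimum at the reactant end of the path in the gas phase of 28.2 kcal/mol at B3LYP-D3(BJ)/def2-SVP, 33.4 kcal/mol at M06-2X/def2-TZVP and 32.6 kcal/mol at ωB97M-V/def2-TZVP. For the open chain against the ring the calculation gives a reaction energy of 22.7 kcal/mol in electronic energy between the minima at the two ends of the path at ωB97M-V/def2-TZVP//B3LYP-D3(BJ)/def2-SVP in the gas phase. At this level the reverse closure, counted from the open-chain minimum, costs more than the forecaster assumed.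

That leaves the three guesses to be checked one at a time. On the height of the climb, the blind forecast of 33.0 kcal/mol for the barrier in electronic energy above the minimum at the reactant end of the path at ωB97M-V/def2-TZVP//B3LYP-D3(BJ)/def2-SVP in the gas phase came out 0.4 kcal/mol too high, which counts as a hit. On the place of the saddle point along the path, the blind forecast that the transition state would be late holds: this is a late transition state. On the gap between the two parting nitrogens, the blind forecast of 2.05 Å for N6-N8 at the transition state came out 0.17 Å too short.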